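The bonds to be made and broken come straight off the drawing: `C1CC1[N+:7](=[CH2:1])[O-:2].CC/[CH:8]=[N:9]/C>>CC[C@@H:8]1[CH2:1][N:7](C2CC2)[O:2][N:9]1C`. As drawn, from left to right, this step is a 1,3-dipolar cycloaddition of a nitrone to an imine. This way round is one of two ways in which these two partners could add; calculation alone does not settle which way such partners take in an experiment.

Two bonds form: C1-C8 and O2-N9. No bond breaks outright; C1-N7 drops to a single bond, and C8-N9 drops to a single bond. The nitrone `[CH2:1]=[N+:7]([O-:2])C1CC1` carries a formal plus charge on N7 and a formal minus charge on O2. C1 is its methylene end, with two hydrogens, and N7 also bears a cyclopropyl group. In the imine `CC/[CH:8]=[N:9]/C`, C8 carries an ethyl group and one hydrogen, and N9 carries a methyl group. The product `CC[C@@H:8]1[CH2:1][N:7](C2CC2)[O:2][N:9]1C` is a neutral five-membered ring in which O2 stands between N7 and N9, and C1 stands between N7 and C8. C8 is the one stereocentre drawn in the product. At the saddle point the arrangement is endo: the ethyl group on C8 points to the side of N7.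

Every barrier here is an electronic energy at B3LYP-D3(BJ)/def2-SVP; no structure was relaxed in a solvent model: each such model acts on the gas-phase geometries as they are; as its zero a barrier has the separated molecules. For this step a barrier of 16.2 kcal/mol in the gas phase stands beside one of 18.4 kcal/mol in a conductor-like polarizable continuum model of acetonitrile; that makes a shift of +2.2 kcal/mol. In the class as counted, 65 steps, this change of medium moves the barrier by +3.7 kcal/mol in the median; +2.4 kcal/mol to +4.8 kcal/mol covers eight of ten steps; this step is not one of the counted; it lies below that span. Should a further step of the class come up, the barrier in the gas phase plus 3.7 kcal/mol serves as the estimate of the one in the conductor-like model of acetonitrile; the margin that goes with the estimate is 1.3 kcal/mol (so far does the span reach from its median); what the margin covers is the shift's spread among the counted steps, not a model's error. Worked through for this step, 16.2 kcal/mol plus 3.7 kcal/mol equals 19.9 kcal/mol; the barrier computed in the conductor-like model of acetonitrile is 18.4 kcal/mol, so that 1.5 kcal/mol lies between the two, outside the margin; with nothing added the gap would be 2.2 kcal/mol.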